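Reaction as drawn, for later reference: `CC(=O)[N-:9][N+:6](C)=[CH2:1].OC[C:5]#[CH:2]>>CC(=O)[N:9]1[N:6](C)[CH2:1][CH:2]=[C:5]1CO`.

Start with what hangs on the reacting atoms, going through the left-hand molecule, `[CH2:1]=[N+:6](C)[N-:9]C(C)=O`, atom by atom. N9 carries an acetyl group. Its two neighbours are the carbonyl carbon of that group and N6, and it is drawn with a formal negative charge. N6 carries a methyl group, is drawn with a formal positive charge, and is double-bonded to C1. C1 is a methylene end, with two hydrogens and N6 as its only neighbouring heavy atom. So this molecule offers a chain of three atoms, C1, N6 and N9, and the two ends of that chain, C1 and N9, are the atoms that take on new partners.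

The other molecule, `[CH:2]#[C:5]CO`, is a terminal alkyne. C2 is the terminal carbon and bears one hydrogen. C5 is the internal alkyne carbon and bears a hydroxymethyl group. C2 and C5 are joined by a triple bond, and the hydroxyl group is one carbon removed from C5.

As drawn, from left to right, this step is a 1,3-dipolar cycloaddition of an azomethine imine to an alkyne.

Now the bond bookkeeping for this step. Two bonds form. C1-C2 is a new bond between the methylene end and the terminal alkyne carbon. N9-C5 is a new bond between the nitrogen with the acetyl group and the alkyne carbon with the hydroxymethyl group. Nothing is marked as breaking, and two bonds change order instead. C1-N6 drops to a single bond. C2-C5 goes from a triple bond to a double bond.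

The product, `CC(=O)[N:9]1[C:5](CO)=[CH:2][CH2:1][N:6]1C`, is a five-membered ring. Walking round it from N9, the ring atoms are N6, C1, C2 and C5, and then the walk is back at N9. N9 still has its acetyl group, N6 its methyl group and C5 its hydroxymethyl group. C1 still has two hydrogens and C2 still has one. The double bond of the ring lies between C2 and C5, and both nitrogens are drawn with no formal charge.

How far a bond has come means the share that it has made of its change in Wiberg bond order between the path's two ends; energies are electronic, at B3LYP-D3(BJ)/def2-SVP, in the gas phase, counted from the complex of the two partners. 5.0 kcal/mol up to the saddle point, -69.9 kcal/mol from end to end of the path. The saddle point has C1-C2 at 2.31 Å (bond order 0.26) and N9-C5 at 2.43 Å (bond order 0.17). On the mean the two forming bonds have come 21% of their way at the saddle point; the 57 steps of its class computed alike show a median of 24%, eight of ten between 23% and 26%: this step lies under the lower end of that span. Up to a reaction energy of -58.7 kcal/mol, their median, these steps make up the more downhill half, with saddle points at a median of 24%; the other half at 25%: in this class the two halves do not part clearly; this step is of the more downhill half. Its class beside two others computed alike, in the order of their median reaction energies; each gives that median and the median of how far the bonds have come at the saddle points: this step's class, 57 steps: -58.7 kcal/mol, 24%; a transfer of two hydrogens from formic acid to an imine, drawn as one step, 37 steps: -17.3 kcal/mol, 50%; a loss of dinitrogen from a 2,5-disubstituted tetrazole to a nitrile imine, 74 steps: +20.4 kcal/mol, 68%.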